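Two bonds have to be made in `CC(C)/[CH:1]=[S+:5]/[O-:9].C=CC[CH:3]=[CH2:4]>>C=CC[C@H:3]1[O:9][S:5][C@@H:1](C(C)C)[CH2:4]1`: C1-C4 and O9-C3. C1-S5 drops to a single bond, and C4-C3 drops to a single bond as well. In `CC(C)/[CH:1]=[S+:5]/[O-:9]`, C1 carries the isopropyl group, S5 a formal positive charge and O9 a formal negative charge. In `C=CC[CH:3]=[CH2:4]`, C3 carries the allyl group and C4 is a methylene end, while the terminal double bond of the allyl group stays as drawn. The product `C=CC[C@@H:3]1[CH2:4][C@H:1](C(C)C)[S:5][O:9]1` is a five-membered ring of C1, S5, O9, C3 and C4 that bears no formal charges, with the isopropyl group on C1 and the allyl group on C3.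

The step drawn here, read from left to right, is a 1,3-dipolar cycloaddition of a sulfine (a thiocarbonyl oxide) to an alkene. This sulfine has two forms, and this step starts from the one with the larger group on carbon across from the oxygen; its barrier and reaction energy count from that form alone.

At the saddle point the reacting atoms form a ring of five atoms, and the transition state is endo, with allyl as the reference group. The saddle point and the minima on both sides were optimised at B3LYP-D3(BJ)/def2-SVP in the gas phase; every other level named below is a single point on those geometries. How high does the saddle point lie above the separated molecules, and how far does that number differ from one level to another? What becomes of the reaction energy?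

For what comes next, the level is B3LYP-D3(BJ)/def2-SVP in the gas phase, the energies are given in electronic energy and a barrier is counted from the separated molecules, unless something else is named. The shifts stand ahead of the barriers themselves, beginning with the two changes of basis set. Going from B3LYP-D3(BJ)/def2-SVP to B3LYP-D3(BJ)/6-31G(d)//B3LYP-D3(BJ)/def2-SVP, in electronic energy in the gas phase, moves the barrier, counted from the separated molecules, by 0.6 kcal/mol: the two values count as about the same. Going from B3LYP-D3(BJ)/def2-SVP to B3LYP-D3(BJ)/def2-TZVP//B3LYP-D3(BJ)/def2-SVP, in electronic energy in the gas phase, raises the barrier, counted from the separated molecules, by 8.5 kcal/mol. Two levels with another functional remain. Going from B3LYP-D3(BJ)/def2-SVP to ωB97X-D/def2-SVP//B3LYP-D3(BJ)/def2-SVP, in electronic energy in the gas phase, raises the barrier, counted from the separated molecules, by 5.0 kcal/mol. Going from B3LYP-D3(BJ)/def2-SVP to ωB97X-D/def2-TZVP//B3LYP-D3(BJ)/def2-SVP, in electronic energy in the gas phase, raises the barrier, counted from the separated molecules, by 13.2 kcal/mol.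

The barriers themselves come in the same sequence of levels, headed by the geometry's own. The barrier in electronic energy above the separated molecules in the gas phase, always with the saddle point and the minima on both sides as optimised at B3LYP-D3(BJ)/def2-SVP, comes to 7.3 kcal/mol at B3LYP-D3(BJ)/def2-SVP, 7.9 kcal/mol at B3LYP-D3(BJ)/6-31G(d), 15.8 kcal/mol at B3LYP-D3(BJ)/def2-TZVP, 12.3 kcal/mol at ωB97X-D/def2-SVP and 20.5 kcal/mol at ωB97X-D/def2-TZVP.

Now the reaction energies, in that sequence again. The calculation opens with a -47.5 kcal/mol reaction energy in electronic energy between the separate, relaxed molecules of the two sides at B3LYP-D3(BJ)/def2-SVP in the gas phase. Beside it stands a -46.7 kcal/mol reaction energy in electronic energy between the separate, relaxed molecules of the two sides at B3LYP-D3(BJ)/6-31G(d)//B3LYP-D3(BJ)/def2-SVP in the gas phase. The next entry is a -29.6 kcal/mol reaction energy in electronic energy between the separate, relaxed molecules of the two sides at B3LYP-D3(BJ)/def2-TZVP//B3LYP-D3(BJ)/def2-SVP in the gas phase. Then comes a -53.1 kcal/mol reaction energy in electronic energy between the separate, relaxed molecules of the two sides at ωB97X-D/def2-SVP//B3LYP-D3(BJ)/def2-SVP in the gas phase. The sequence closes with a -35.7 kcal/mol reaction energy in electronic energy between the separate, relaxed molecules of the two sides at ωB97X-D/def2-TZVP//B3LYP-D3(BJ)/def2-SVP in the gas phase.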